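Start with what you can read off the drawing: `Fc1cccc([C@@H:9]([CH:6]=[CH2:4])[O:2][C:1](C(Cl)(Cl)Cl)=[NH:8])c1>>Fc1cccc(/[CH:9]=[CH:6]/[CH2:4][NH:8][C:1](C(Cl)(Cl)Cl)=[O:2])c1`. C9 carries the meta-fluorophenyl ring and one hydrogen, and it is joined to O2 and to the vinyl group of C6 and C4. C1 sits between O2 and N8 and carries the trichloromethyl group. N8 is joined to C1 by a double bond and bears one hydrogen. On the right, N8 stands on C4, C1 is a carbonyl carbon with O2, and the alkene between C9 and C6 is drawn trans and stands on the ring.

Which bonds have to change? N8-C4 forms and O2-C9 breaks. C1-O2 and C9-C6 each rise to a double bond, while N8-C1 and C6-C4 each drop to a single bond. What holds all this in one event? At the transition state the reacting atoms form a ring of six atoms, in a chair. The step drawn here, read from left to right, is a [3,3]-sigmatropic rearrangement of an allylic imidate to an amide (the Overman type).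

What would you predict from the structures alone? The forecaster reasoned that the trichloromethyl group would weaken the breaking O2-C9 bond. It reasoned that the aryl ring would stabilise positive character at C9. The forecaster expected a barrier below that of a plain alkyl allyl imidate. The forecaster thought an amide should be more stable than an imidate. It also reasoned that the new alkene would gain conjugation with the aryl ring, and it expected a good deal of energy to be released.

Now for the height of the climb. To put a figure on it you need terms: unless something else is named, an energy here is an electronic energy at ωB97M-V/def2-TZVP on geometries from B3LYP-D3(BJ)/def2-SVP in the gas phase, and a barrier is counted from the reactant at its lowest located minimum. The chair saddle point has a barrier in electronic energy above the reactant at its lowest located minimum at ωB97M-V/def2-TZVP//B3LYP-D3(BJ)/def2-SVP in the gas phase that comes to 33.1 kcal/mol. The blind forecast of 24.0 kcal/mol for the barrier in electronic energy above the reactant at its lowest located minimum at ωB97M-V/def2-TZVP//B3LYP-D3(BJ)/def2-SVP in the gas phase lies 9.1 kcal/mol under the calculated value.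

Where else can the count begin? The path itself offers a barrier in electronic energy above the minimum at the reactant end of the path at ωB97M-V/def2-TZVP//B3LYP-D3(BJ)/def2-SVP in the gas phase that comes to 33.1 kcal/mol.

Next, keep the structures and change the method: with the saddle point and the minima on both sides kept as optimised at B3LYP-D3(BJ)/def2-SVP, the barrier in electronic energy above the reactant at its lowest located minimum in the gas phase comes to 26.0 kcal/mol at B3LYP-D3(BJ)/def2-SVP, 30.5 kcal/mol at PBE0-D3(BJ)/def2-SVP, 31.9 kcal/mol at ωB97X-D/6-311+G(d,p), 32.5 kcal/mol at ωB97X-D/def2-TZVP and 33.1 kcal/mol at ωB97M-V/def2-TZVP. Take the shifts one at a time. Set against B3LYP-D3(BJ)/def2-SVP, PBE0-D3(BJ)/def2-SVP//B3LYP-D3(BJ)/def2-SVP raises the barrier, counted from the reactant at its lowest located minimum, by 4.5 kcal/mol, both in electronic energy in the gas phase. Next, set against B3LYP-D3(BJ)/def2-SVP, ωB97X-D/6-311+G(d,p)//B3LYP-D3(BJ)/def2-SVP raises the barrier, counted from the reactant at its lowest located minimum, by 5.9 kcal/mol, both in electronic energy in the gas phase. Then, set against B3LYP-D3(BJ)/def2-SVP, ωB97X-D/def2-TZVP//B3LYP-D3(BJ)/def2-SVP raises the barrier, counted from the reactant at its lowest located minimum, by 6.5 kcal/mol, both in electronic energy in the gas phase.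

What happens when you surround the molecule with a continuum? Take the polar medium first. Going from the gas phase to a conductor-like polarizable continuum model of acetonitrile at B3LYP-D3(BJ)/def2-SVP, in electronic energy, lowers the barrier, counted from the reactant at its lowest located minimum, by 3.5 kcal/mol. Alongside it, going from the gas phase to the SMD (solvation model based on density) continuum model of acetonitrile at B3LYP-D3(BJ)/def2-SVP, in electronic energy, lowers the barrier, counted from the reactant at its lowest located minimum, by 3.5 kcal/mol. Toluene comes next. Going from the gas phase to a conductor-like polarizable continuum model of toluene at B3LYP-D3(BJ)/def2-SVP, in electronic energy, lowers the barrier, counted from the reactant at its lowest located minimum, by 1.8 kcal/mol. Alongside that, going from the gas phase to the SMD (solvation model based on density) continuum model of toluene at B3LYP-D3(BJ)/def2-SVP, in electronic energy, lowers the barrier, counted from the reactant at its lowest located minimum, by 1.6 kcal/mol.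

And where does the step lead? The path ends with a reaction energy of -19.1 kcal/mol in electronic energy between the minima at the two ends of the path at ωB97M-V/def2-TZVP//B3LYP-D3(BJ)/def2-SVP in the gas phase. The geometry's own method shows a reaction energy of -23.8 kcal/mol in electronic energy between the minima at the two ends of the path at B3LYP-D3(BJ)/def2-SVP in the gas phase. The separated species show a reaction energy of -19.3 kcal/mol in electronic energy between the separate, relaxed molecules of the two sides at ωB97M-V/def2-TZVP//B3LYP-D3(BJ)/def2-SVP in the gas phase. The blind forecast of -20.0 kcal/mol for the reaction energy in electronic energy between the separate, relaxed molecules of the two sides at ωB97M-V/def2-TZVP//B3LYP-D3(BJ)/def2-SVP in the gas phase lies 0.7 kcal/mol under the calculated value and counts as a hit.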